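Start with the bonds that have to be made and broken in this reaction: `O=[C:2]1[CH2:6][C:9](Br)=[C:3](C(F)(F)F)[CH2:8][O:1]1>>O=[C:2]=[O:1].FC(F)(F)[C:3]([C:9](Br)=[CH2:6])=[CH2:8]`. Which bonds have to break? Two of them: C6-C2 and C8-O1. And which bonds have to form between atoms that start apart? None. Every other change is a change of order in a bond that the reactant already has.

Walk round the ring of `O=[C:2]1[CH2:6][C:9](Br)=[C:3](C(F)(F)F)[CH2:8][O:1]1` and you will see how this works. C2 is the carbonyl carbon of an ester, and O1 is the ring oxygen bonded to it. C8 is the methylene carbon on the far side of O1. C3 carries the trifluoromethyl group, C9 carries the bromine, and C6 is the methylene carbon that links C9 back to C2. That makes a six-membered ring, with its one carbon-carbon double bond between C9 and C3.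

What happens to the remaining ring bonds? C6-C9 rises to a double bond, and C3-C8 rises to a double bond too. O1-C2 also rises to a double bond, so C2 ends up doubly bonded to both of its oxygens. C9-C3 drops to a single bond. Count them up and you find that all six ring bonds are on the list.

What comes off? C2 with its two oxygens, as `O=C=O`. What stays behind? A chain of four carbons, C6, C9, C3 and C8, drawn as the diene `[CH2:6]=[C:9](Br)[C:3](=[CH2:8])C(F)(F)F`. The bromine is still on C9 and the trifluoromethyl group is still on C3. C6 and C8 each keep their two hydrogens, so no hydrogen moves anywhere. One molecule goes in and two come out.

So how high is the pass that leads there?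

Energies are electronic, at B3LYP-D3(BJ)/def2-SVP; the barrier is counted from the minimum at the reactant end of the path; each number in a solvent rests on single points at the gas-phase geometries and is set against the gas phase; 0.5 kcal/mol or less counts as about the same. The calculation finds a barrier of 40.3 kcal/mol in the gas phase for this step. The conductor-like model lowers the barrier by 1.3 kcal/mol in acetonitrile and lowers it by 0.6 kcal/mol in toluene. SMD lowers the barrier by 0.5 kcal/mol in acetonitrile and raises it by 0.1 kcal/mol in toluene: both count as about the same as in the gas phase. Between the conductor-like model and SMD the barrier differs most for acetonitrile: by 0.8 kcal/mol, SMD's being the higher. Charges are IAO charges. The labelled atoms are O1, C2, C6, C9, C3 and C8, the atoms of the ring as drawn; C6-C2 and C8-O1 break, C6-C9, C3-C8 and O1-C2 rise to double bonds, and C9-C3 drops to a single bond. Signs aside, the labelled atoms bear 0.18 e more charge at the transition state than at the reactant end of the path. In every 100 steps computed alike whose labelled atoms bear over 0.10 e more charge, signs aside, at the transition state, acetonitrile in the conductor-like model lowers the barrier in 64, raises it in 16 and leaves it about the same in 20: this step belongs to the 64 with the lower barrier; in SMD acetonitrile leaves this step's barrier about the same.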